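`O=c1o[cH:4][c:3](-c2ccccc2)[cH:7][cH:5]1.CO[C:6]#[CH:9]`

The bonds that have to be made, C5-C9 and C4-C6, join the labelled atoms of this reaction: `O=c1o[cH:4][c:3](-c2ccccc2)[cH:7][cH:5]1.CO[C:6]#[CH:9]>>CO[C:6]1=[CH:9][C@@H:5]2C(=O)O[C@H:4]1[C:3](c1ccccc1)=[CH:7]2`. As drawn, from left to right, this step is a Diels-Alder reaction of a 2-pyrone with an alkyne.

The pyrone is a six-membered ring of five carbons and one oxygen, a cyclic ester. Going round it from the ring oxygen, one meets C4, which bears a hydrogen, then C3, which bears the phenyl group, then C7 and C5, each with a hydrogen, and then the carbonyl carbon, which closes the ring back to the oxygen. Drawn with alternating bonds, the ring has double bonds at C3-C4 and C5-C7, with a single bond at C7-C3 between them. These four carbons are the diene. C4 stands next to the ring oxygen, and C5 stands next to the carbonyl carbon.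

The alkyne has its triple bond at C9-C6, with a methoxy group on C6 and a hydrogen on C9. The methoxy-bearing end, C6, bonds to C4, and the hydrogen-bearing end, C9, bonds to C5. No bond has to break outright; the remaining changes are changes of bond order. C3-C4 drops to a single bond, and so does C5-C7. C7-C3 rises to a double bond. C9-C6 goes from triple to double.

The product has a new six-membered carbon ring, made of C4, C3, C7, C5, C9 and C6, and the ester link of the pyrone stays on as a bridge between C4 and C5. C4 now bears a hydrogen, the ring oxygen, C3 and C6; C5 bears a hydrogen, the carbonyl carbon, C7 and C9.

The geometries come from B3LYP-D3(BJ)/def2-SVP; the barriers, electronic energies in the gas phase, count from the separated molecules. This step's barrier reads 21.2 kcal/mol at M06-2X/def2-TZVP and 20.2 kcal/mol at ωB97M-V/def2-TZVP, a move by -1.0 kcal/mol. The class's own record, 77 steps computed alike: a median move of -0.6 kcal/mol, eight of ten from -0.9 kcal/mol to +0.1 kcal/mol: this step lies under the lower end of that span. For a next step of this class computed alike: add the class's median to the barrier at M06-2X/def2-TZVP and allow for 0.7 kcal/mol: in eight of ten or more of these steps the sum lay that near the barrier at ωB97M-V/def2-TZVP. For this step too the sum came within the allowance: 20.6 kcal/mol, 0.4 kcal/mol from its barrier at ωB97M-V/def2-TZVP; that allowance is the span's longer side: a step can lie beyond the nearer end of the span and within the allowance; without the median added the miss is 1.0 kcal/mol; this step is itself among the 77 steps counted.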